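Take one starting structure and two ways out of it. Here it is with its labels: `C[Si](C)(C)[C:1]1=[CH:9][C:5](=O)[C@@H:8]1F`. Read it with me. C1, C9, C5 and C8 make a four-membered ring. C1 carries the trimethylsilyl group and a double bond to C9, C5 carries the carbonyl oxygen, and C8 carries the fluorine and a hydrogen.

Which bond gives way? Look at the first path as drawn: `C[Si](C)(C)[C:1]1=[CH:9][C:5](=O)[C@@H:8]1F>>C[Si](C)(C)/[C:1]([CH:9]=[C:5]=O)=[CH:8]/F`. C5-C8 breaks, and the ring opens. Now walk round the remaining atoms and read the drawing. C5-C9 rises to a double bond, and C5 ends up in a ketene unit with its oxygen. C1-C8 rises to a double bond, and C9-C1 drops to a single bond.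

Now the second path: `C[Si](C)(C)[C:1]1=[CH:9][C:5](=O)[C@@H:8]1F>>C[Si](C)(C)/[C:1]([CH:9]=[C:5]=O)=[CH:8]\F`. You see the same atoms and the same broken bond. What differs, then? The name of the new alkene. On one path you arrive at the E-alkene `C[Si](C)(C)/C(C=C=O)=C/F`, on the other at the Z-alkene `C[Si](C)(C)/C(C=C=O)=C\F`.

That leaves you with open questions. How far has C5-C8 stretched at each transition state? Where does each saddle point stand on its path? How high is each barrier, counted from the shared reactant? And how do the two products compare?

Start with the E-alkene path. Its optimised saddle point has C5-C8 at 2.11 Å at the E-alkene transition state. Turn to the Z-alkene path, and you find C5-C8 at 2.08 Å at the Z-alkene transition state. To talk about how far bonds have changed you need a yardstick, and bond orders are Wiberg bond orders in the IAO basis, at B3LYP-D3(BJ)/def2-SVP. Where, then, does each saddle point stand? The transition state is central in both paths.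

Next, you want the energies, and for those you need the convention: unless something else is named, barriers are counted from the reactant at its lowest located minimum and given in electronic energy, in the gas phase, at ωB97M-V/def2-TZVP//B3LYP-D3(BJ)/def2-SVP. Put the two paths side by side, and going from the E-alkene path to the Z-alkene path lowers the barrier in electronic energy above the reactant at its lowest located minimum at ωB97M-V/def2-TZVP//B3LYP-D3(BJ)/def2-SVP in the gas phase by 13.6 kcal/mol, from 38.9 kcal/mol to 25.3 kcal/mol. What is the verdict for this pair? The Z-alkene path is favoured over the E-alkene path, of the paths computed.

What sets the two saddle points apart? Begin with the breaking bond, the one structural number you have for both. C5-C8 at the E-alkene transition state, 2.11 Å, and that bond at the Z-alkene transition state, 2.08 Å, are about the same.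

Now look at the far end of each path, at the two alkenes you drew a moment ago. The reaction energy in electronic energy between the reactant and the product, each at its lowest located minimum at ωB97M-V/def2-TZVP//B3LYP-D3(BJ)/def2-SVP in the gas phase on the E-alkene path, -4.3 kcal/mol, is lower than that on the Z-alkene path, -1.2 kcal/mol.

One comparison remains for you, with the barriers taken at the level used for the geometries: the barrier in electronic energy above the reactant at its lowest located minimum at B3LYP-D3(BJ)/def2-SVP in the gas phase on the E-alkene path, 35.8 kcal/mol, is higher than that on the Z-alkene path, 21.3 kcal/mol.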